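On the scheme `CC[C:1](C)=[N+:7]=[N-:5].COC(=O)CC[C:6]#[CH:4]>>CC[C@:1]1(C)[N:7]=[N:5][CH:4]=[C:6]1CCC(=O)OC` I have two bonds to make, C1-C6 and N5-C4. No bond breaks outright in the drawing. C1-N7 drops to a single bond, and C6-C4, the triple bond of the alkyne, drops to a double bond.

Reading the partners off the scheme: C1 is the carbon of the diazo compound, and it carries a methyl and an ethyl group. N5 is the terminal nitrogen, and N7 is the nitrogen bonded to C1. On the alkyne, C4 is the end carbon with its hydrogen, while C6 carries the chain that ends in the ester group. C1 finishes with four different groups on it, and the product has a five-membered ring made of C1, N7, N5, C4 and C6.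

The step drawn here, read from left to right, is a 1,3-dipolar cycloaddition of a diazo compound to an alkyne.

The saddle point between the two sides was located with B3LYP-D3(BJ)/def2-SVP in gas phase, and there the reacting atoms form a ring of five atoms. The minima on both sides come from the same optimisation. Every other level in this text is a single point on those structures.

For anyone planning this reaction, two things are open. How high is the barrier for these two molecules to reach that saddle point? And how much does the number depend on the level used on those structures?

What follows is electronic energy at B3LYP-D3(BJ)/def2-SVP in the gas phase, with each barrier counted from the separated molecules, wherever nothing else is named. For the saddle point as optimised, the calculation gives an 8.0 kcal/mol barrier in electronic energy above the separated molecules at B3LYP-D3(BJ)/def2-SVP in the gas phase. The next single point brings a 7.1 kcal/mol barrier in electronic energy above the separated molecules at B3LYP-D3(BJ)/6-31G(d)//B3LYP-D3(BJ)/def2-SVP in the gas phase. Two single points remain, and the first of them brings a 10.7 kcal/mol barrier in electronic energy above the separated molecules at M06-2X/6-31G(d)//B3LYP-D3(BJ)/def2-SVP in the gas phase. The last of the four entries is an 11.5 kcal/mol barrier in electronic energy above the separated molecules at M06-2X/6-311+G(d,p)//B3LYP-D3(BJ)/def2-SVP in the gas phase.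

Now the whole step, from the two starting molecules to the ring product. The tally opens with a -59.4 kcal/mol reaction energy in electronic energy between the separate, relaxed molecules of the two sides at B3LYP-D3(BJ)/def2-SVP in the gas phase. Beside it stands a -62.7 kcal/mol reaction energy in electronic energy between the separate, relaxed molecules of the two sides at B3LYP-D3(BJ)/6-31G(d)//B3LYP-D3(BJ)/def2-SVP in the gas phase. The third entry is a -64.4 kcal/mol reaction energy in electronic energy between the separate, relaxed molecules of the two sides at M06-2X/6-31G(d)//B3LYP-D3(BJ)/def2-SVP in the gas phase, and the fourth is a -59.6 kcal/mol reaction energy in electronic energy between the separate, relaxed molecules of the two sides at M06-2X/6-311+G(d,p)//B3LYP-D3(BJ)/def2-SVP in the gas phase.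

How far does each single point stand from the level of the optimisation? Take the barriers in the same order. For the first single point, in electronic energy in the gas phase, the change from B3LYP-D3(BJ)/def2-SVP to B3LYP-D3(BJ)/6-31G(d)//B3LYP-D3(BJ)/def2-SVP moves the barrier, counted from the separated molecules, by 0.9 kcal/mol: the two values count as about the same. For the second, in electronic energy in the gas phase, the change from B3LYP-D3(BJ)/def2-SVP to M06-2X/6-31G(d)//B3LYP-D3(BJ)/def2-SVP raises the barrier, counted from the separated molecules, by 2.7 kcal/mol. And for the third, in electronic energy in the gas phase, the change from B3LYP-D3(BJ)/def2-SVP to M06-2X/6-311+G(d,p)//B3LYP-D3(BJ)/def2-SVP raises the barrier, counted from the separated molecules, by 3.5 kcal/mol.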